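The bonds to be made and broken are read off the labelled atoms of the reaction as drawn: `COC(=O)[c:1]1c(=O)o[cH:5][cH:3][cH:8]1.Br[CH:9]=[CH2:2]>>COC(=O)[C@@:1]12C(=O)O[C@@H:5]([CH:3]=[CH:8]1)[C@H:9](Br)[CH2:2]2`. The step drawn here, read from left to right, is a Diels-Alder reaction of a 2-pyrone with an alkene. Two molecules stand on the left. The first, `COC(=O)[c:1]1[cH:8][cH:3][cH:5]oc1=O`, is a six-membered ring of five carbons and one oxygen, with the methyl ester group on C1 and the ring oxygen on C5; C1 is also bonded to the lactone carbonyl carbon, and C1-C8 and C3-C5 are its ring double bonds. The second, `[CH2:2]=[CH:9]Br`, is bromoethene, with the bromine and one hydrogen on C9 and two hydrogens on C2. One molecule stands on the right, `COC(=O)[C@:1]12[CH:8]=[CH:3][C@H:5](OC1=O)[C@H:9](Br)[CH2:2]2`, a bicyclic lactone with C1 and C5 as its bridgeheads. Two bonds form, C1-C2 and C5-C9, and none breaks. C1-C8, C3-C5 and C2-C9 each drop to a single bond, and C3-C8 rises to a double bond. Three two-atom bridges now join the bridgeheads: the lactone carbonyl carbon with the ring oxygen, C8 with C3, and C2 with C9. The drawing gives a defined configuration at C1, C5 and C9. Only the level of the energy changes: the geometries are those of B3LYP-D3(BJ)/def2-SVP; the comparison is of electronic energies in the gas phase; each reaction energy is taken between the separate, relaxed molecules of the two sides. This step's reaction energy reads -17.0 kcal/mol at B3LYP/def2-SVP and -26.7 kcal/mol at B3LYP-D3(BJ)/def2-SVP: a shift of -9.7 kcal/mol. Over 317 counted steps of this class, the median shift is -10.4 kcal/mol, with eight of ten between -12.2 kcal/mol and -8.8 kcal/mol; this step is among those counted and lies inside that span. For a further step in this class, take 10.4 kcal/mol off its reaction energy at B3LYP/def2-SVP to estimate the one at B3LYP-D3(BJ)/def2-SVP, usually to within 1.8 kcal/mol (how far the span above reaches from its median); such a margin covers the move from one level to the other and says nothing of the error left at the second. On this step: -17.0 kcal/mol less 10.4 kcal/mol gives -27.4 kcal/mol; the calculation at B3LYP-D3(BJ)/def2-SVP has -26.7 kcal/mol, 0.7 kcal/mol away, inside the margin.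

How often such an estimate holds was counted on some computed cases of the class; for further cases it may hold less often.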